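Both members join an aldehyde, `O=CCF`, to a four-carbon chain with two double bonds: `C=C/C=C/OC` in the methoxy member and `C=CC=C` in the hydrogen member. As drawn, the methoxy member runs `CO/[CH:2]=[CH:8]/[CH:7]=[CH2:6].FC[CH:1]=[O:4]>>CO[C@@H:2]1[CH:8]=[CH:7][CH2:6][O:4][C@H:1]1CF`, and the hydrogen member runs `[CH2:2]=[CH:8][CH:7]=[CH2:6].FC[CH:1]=[O:4]>>FC[C@@H:1]1[CH2:2][CH:8]=[CH:7][CH2:6][O:4]1`. The fluoromethyl group sits on C1, the carbonyl carbon, in both. The position that varies is C2, a chain end and an atom that gains a bond: it carries the methoxy group in one member and a hydrogen in the other. C2-C1 forms at that end of the diene and C6-O4 forms at the other, in the same step. C1-O4, C2-C8 and C6-C7 drop to single bonds, C8-C7 rises to a double bond, and the product holds a ring of six atoms.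

The forecaster reasoned that the carbonyl partner was an electron-poor dienophile, and it expected anything that enriched the diene to lower the barrier. It reasoned that an oxygen donor on C2 would make the diene a much better partner for the electrophilic carbon C1. The forecaster pictured a polarized transition state that the donor would stabilize relative to the more synchronous one of the hydrogen member. The forecaster concluded that the methoxy member would have the lower barrier by a gap typical of a single strong donor.

Unless something else is named, barriers are counted from the separated molecules and given in electronic energy, in the gas phase, at ωB97M-V/def2-TZVP//B3LYP-D3(BJ)/def2-SVP. The members are compared by their exo transition states, and the endo ones are left out. The blind forecast that the methoxy member would have the lower barrier does not hold: the barrier in electronic energy above the separated molecules at ωB97M-V/def2-TZVP//B3LYP-D3(BJ)/def2-SVP in the gas phase for the hydrogen member, 24.0 kcal/mol, is lower than that for the methoxy member, 29.9 kcal/mol. On the size of the gap, the blind forecast of 5.0 kcal/mol for the gap by which the methoxy member would lie below the other, both barriers taken in electronic energy above the separated molecules at ωB97M-V/def2-TZVP//B3LYP-D3(BJ)/def2-SVP in the gas phase, came out 10.9 kcal/mol too large. In the calculation, the barrier in electronic energy above the separated molecules at ωB97M-V/def2-TZVP//B3LYP-D3(BJ)/def2-SVP in the gas phase of the methoxy member lies 5.9 kcal/mol above that of the hydrogen member.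

Each transition state is the next thing to look at. The charges are IAO charges and the bond orders are of Wiberg's kind, in the IAO basis, at B3LYP-D3(BJ)/def2-SVP. The methoxy group stands on C2. The next bond to ask about is C2-C1, and with it the charges at the other end of the diene. The two members are about the same in the share of its change in bond order that C2-C1 has made, the charge on C6 and the charge on O4, all at the transition state. For the bond at that other end, the share of its change in bond order that C6-O4 has made at the transition state of the hydrogen member, 34%, is smaller than that at the transition state of the methoxy member, 42%. The atom that bears the group shows a contrast of its own: the charge on C2 at the transition state of the hydrogen member, -0.29 e, is more negative than that at the transition state of the methoxy member, 0.05 e. At the carbonyl carbon, the charge on C1 at the transition state of the methoxy member, 0.12 e, is more negative than that at the transition state of the hydrogen member, 0.15 e. As for the place on the path, the transition state is central in both members. The question that remains is where the step ends. The reaction energy in electronic energy between the separate, relaxed molecules of the two sides at ωB97M-V/def2-TZVP//B3LYP-D3(BJ)/def2-SVP in the gas phase for the hydrogen member, -29.8 kcal/mol, is lower than that for the methoxy member, -24.8 kcal/mol. Last, the barrier in electronic energy above the separated molecules at B3LYP-D3(BJ)/def2-SVP in the gas phase for the hydrogen member, 18.1 kcal/mol, is lower than that for the methoxy member, 23.4 kcal/mol.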